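In `FC(F)(F)O/[CH:7]=[CH:5]/[CH:1]=[CH:3]/CCCC[CH:4]=[CH2:9]` a trifluoromethoxy group sits on C7, at one end of the conjugated chain with the double bonds C5-C7 and C3-C1. C3, the other end of that chain, and C4 of the terminal alkene C4-C9 are linked by four methylene groups, and C9 is the methylene end of that alkene. The step as drawn is `FC(F)(F)O/[CH:7]=[CH:5]/[CH:1]=[CH:3]/CCCC[CH:4]=[CH2:9]>>FC(F)(F)O[C@H:7]1[CH2:9][C@H:4]2CCCC[C@H:3]2[CH:1]=[CH:5]1`. As drawn, from left to right, this step is an intramolecular Diels-Alder reaction.

Two bonds form, C3-C4 and C7-C9. C1-C5 rises to a double bond, while C3-C1, C5-C7 and C4-C9 each drop to a single bond. The product holds two six-membered rings that share C3-C4: the new ring holds C3, C1, C5, C7, C9 and C4, and the other closes through the four methylene groups.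

The saddle point and the minima on both sides were optimised at B3LYP-D3(BJ)/def2-SVP, and every other level here is a single point on those geometries. At the saddle point, the two atoms on C3 and C4 that lie in neither ring are on the same side of C3-C4, so the ring fusion is cis. How high is the barrier at this saddle point, and how far does the number differ from level to level?

Barriers are counted from the minimum at the reactant end of the path; unless something else is named they are given in electronic energy, in the gas phase, at B3LYP-D3(BJ)/def2-SVP. The optimising level itself supplies a 14.0 kcal/mol barrier in electronic energy above the minimum at the reactant end of the path at B3LYP-D3(BJ)/def2-SVP in the gas phase. The first single point returns a 16.7 kcal/mol barrier in electronic energy above the minimum at the reactant end of the path at M06-2X/6-31G(d)//B3LYP-D3(BJ)/def2-SVP in the gas phase. The second, with its own basis set, returns a 17.7 kcal/mol barrier in electronic energy above the minimum at the reactant end of the path at M06-2X/6-311+G(d,p)//B3LYP-D3(BJ)/def2-SVP in the gas phase.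

Now the two ends of the path, taken in the same sequence. The calculation begins with a reaction energy in electronic energy between the minima at the two ends of the path at B3LYP-D3(BJ)/def2-SVP in the gas phase that comes to -44.1 kcal/mol. The first single point yields a reaction energy in electronic energy between the minima at the two ends of the path at M06-2X/6-31G(d)//B3LYP-D3(BJ)/def2-SVP in the gas phase that comes to -49.0 kcal/mol. The second yields a reaction energy in electronic energy between the minima at the two ends of the path at M06-2X/6-311+G(d,p)//B3LYP-D3(BJ)/def2-SVP in the gas phase that comes to -45.2 kcal/mol.

What remains is the size of each shift for this one saddle point. In electronic energy in the gas phase, the change from B3LYP-D3(BJ)/def2-SVP to M06-2X/6-31G(d)//B3LYP-D3(BJ)/def2-SVP raises the barrier, counted from the minimum at the reactant end of the path, by 2.7 kcal/mol. For the second single point, in electronic energy in the gas phase, the change from B3LYP-D3(BJ)/def2-SVP to M06-2X/6-311+G(d,p)//B3LYP-D3(BJ)/def2-SVP raises the barrier, counted from the minimum at the reactant end of the path, by 3.8 kcal/mol.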